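`CC(=O)[N-:9][N+:6](C)=[CH2:1].C=CC[CH:5]=[CH2:7]`

The bonds to make and break lie among the atoms labelled C1, C5, C7, N6 and N9: `CC(=O)[N-:9][N+:6](C)=[CH2:1].C=CC[CH:5]=[CH2:7]>>C=CC[C@H:5]1[N:9](C(C)=O)[N:6](C)[CH2:1][CH2:7]1`. As drawn, from left to right, this step is a 1,3-dipolar cycloaddition of an azomethine imine to an alkene.

One molecule is the azomethine imine, `CC(=O)[N-:9][N+:6](C)=[CH2:1]`. Its three reacting atoms run C1, N6, N9 in a chain. C1 is a methylene end, joined to N6 by a double bond. N6 bears the formal positive charge and a methyl group. N9 bears the formal negative charge and an acetyl group.

The other molecule is the alkene, `C=CC[CH:5]=[CH2:7]`, a chain of five carbons with a double bond at each end. Only one of these double bonds takes part, C7-C5. C7 is a methylene end, and C5 bears one hydrogen and an allyl group.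

Two bonds form: C1-C7 joins the two methylene ends, and N9-C5 joins the acetyl-bearing nitrogen to the allyl-bearing carbon. No bond breaks outright. C1-N6 drops to a single bond, and C7-C5 drops to a single bond.

The new five-membered ring has its two nitrogens side by side and carries no formal charge. C5, now a stereocentre, bears the allyl group and is bonded to N9.

Measured from the separated molecules, the two barriers share one level, B3LYP-D3(BJ)/def2-SVP, which also gave geometries and harmonic frequencies; each gas counts as ideal, 1 atm, 298.15 K; in this class two molecules meet at the saddle point. Zero-point energy, thermal enthalpy and entropy all change on the way up; the first two changes, and minus the temperature times the third, make the electronic barrier a free energy of activation. This step's barrier is 5.4 kcal/mol in electronic energy and 19.1 kcal/mol in free energy: a correction of +13.7 kcal/mol. The entropy term alone comes to +12.8 kcal/mol: at the saddle point two molecules move as one unit, and free motion has turned into vibration. Counted over 101 of the class's steps, the correction has a median of +14.6 kcal/mol; the middle four fifths reach from +13.8 kcal/mol to +15.4 kcal/mol; the step told here lies under that range. On a further step of the class add 14.6 kcal/mol to the electronic barrier and keep a margin of 0.8 kcal/mol: that held in at least four of five counted steps. Here: 20.0 kcal/mol by the sum, 19.1 kcal/mol by the calculation: 0.9 kcal/mol apart, outside the margin.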